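`N#Cc1cccc([C@@H:9]2[CH:1]=[CH:4][CH2:8][S@@:6](=O)[O:3]2)c1`

Which bonds have to go when this sultine comes apart into a diene and sulfur dioxide?

Start with the two that must break, C8-S6 and C9-O3, in the step as drawn: `N#Cc1cccc([C@@H:9]2[CH:1]=[CH:4][CH2:8][S@@:6](=O)[O:3]2)c1>>N#Cc1cccc(/[CH:9]=[CH:1]\[CH:4]=[CH2:8])c1.O=[S:6]=[O:3]`.

As drawn, from left to right, this step is a retro-hetero-Diels-Alder loss of sulfur dioxide from a sultine to a diene.

On the left stands one molecule built on a six-membered ring. The ring runs C9, C1, C4, C8, S6, O3 and back to C9. S6 is bonded to C8 and to O3, and it carries a further oxygen outside the ring through a double bond. C1 and C4 share the one carbon-carbon double bond of the ring.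

On the right stand two molecules. One is an open-chain diene, with C9, C1, C4 and C8 in a row. The other is sulfur dioxide, which holds S6, O3 and that further oxygen.

No pair of atoms that is unbonded on the left is bonded on the right. What is new lies in the kind of bond: C1-C9 rises to a double bond, C8-C4 rises to a double bond, and O3-S6 rises to a double bond, while C4-C1 drops to a single bond.

Now look at what the reacting atoms carry. C9 bears one hydrogen and a benzene ring, whose cyano group stands meta to C9. C1 and C4 each bear one hydrogen. C8 is a methylene carbon in the sultine and the methylene end of the diene. C9 and S6 are both drawn as stereocentres, and the right side has none. Across C1-C9 the diene is drawn cis, with the benzene ring and C4 on the same side.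

Electronic energies in the gas phase are used throughout; the geometries come from B3LYP-D3(BJ)/def2-SVP and stay the same at both levels; each reaction energy is taken between the separate, relaxed molecules of the two sides.

This step's reaction energy is 9.5 kcal/mol at M06-2X/def2-TZVP and 8.2 kcal/mol at ωB97M-V/def2-TZVP; the shift is -1.3 kcal/mol.

Among the 326 steps counted for this class, the same change of level shifts the reaction energy by -2.0 kcal/mol in the median, by -2.5 kcal/mol to -1.1 kcal/mol in eight of ten; this step, one of those counted, lies inside that span.

With a further step of this class in hand, the reaction energy at ωB97M-V/def2-TZVP is estimated as the one at M06-2X/def2-TZVP less 2.0 kcal/mol, allowing 0.9 kcal/mol, as far as that span reaches from the median; it is the shift's spread that the margin measures: how near either level comes to the true value is another matter.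

Worked on this step, 9.5 kcal/mol less 2.0 kcal/mol makes 7.5 kcal/mol; the value computed at ωB97M-V/def2-TZVP is 8.2 kcal/mol, a gap of 0.7 kcal/mol, inside the margin.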